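`Brc1ccc(/[CH:3]=[CH:7]/[CH2:6][B:8]2OCCO2)cc1>>Brc1ccc([C@H:3]([CH:7]=[CH2:6])[B:8]2OCCO2)cc1`

`C[Si](C)(C)/[CH:3]=[CH:7]/[CH2:6][B:8]1OCCO1>>C[Si](C)(C)[C@@H:3]([CH:7]=[CH2:6])[B:8]1OCCO1`

The pair shown is made of two reactions of a single class: each time, from left to right as drawn, a 1,3-borotropic shift of an allylboron compound.

Both reactions share one frame: a three-carbon chain of C3, C7 and C6, with the boron atom B8 attached to it. That boron atom belongs to a five-membered ring closed by two oxygen atoms and two carbon atoms. The left-hand side of each reaction is an allylboron compound, with B8 on the methylene carbon C6 and the carbon-carbon double bond between C7 and C3. The right-hand side is an isomer of it, with B8 on C3 and a chain that ends in the terminal methylene carbon C6. The bond B8-C3 is new on the right-hand side, and B8-C6 is gone. C6-C7 rises to a double bond, and C7-C3 drops to a single bond. On the right-hand side, C3 carries four different substituents and is drawn as a stereocentre. The one group that is changed is the substituent on C3: a 4-bromophenyl group in the 4-bromophenyl member, attached through a ring carbon, and a trimethylsilyl group in the trimethylsilyl member, attached through silicon. On both sides, this group sits directly on C3, an atom whose bonds change. On the left-hand side, the group and B8 stand at opposite ends of the chain; on the right-hand side, they share C3. The bromine atom stands at the para position of the ring, away from the reacting chain.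

Right-hand side less left-hand side, taken between the reactant and the product, each at its lowest located minimum: that is either member's reaction energy; two reaction energies within 1.0 kcal/mol of each other are too close to call; otherwise the more negative one is named as the lower; the structures of reactants and products were optimised once, at B3LYP-D3(BJ)/def2-SVP, and their harmonic frequencies come from that level too; only the kind of energy changes; level and medium stay B3LYP-D3(BJ)/def2-SVP and the gas phase; the conditions behind a free energy are an ideal gas at 1 atm for each molecule, and 298.15 K.

In electronic energy the 4-bromophenyl member shows a reaction energy of 6.1 kcal/mol, the trimethylsilyl member one of -3.8 kcal/mol: a difference of 9.9 kcal/mol, and the trimethylsilyl member lies lower.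

Taken in free energy, the reaction energy is 5.7 kcal/mol in the 4-bromophenyl member's case and -1.5 kcal/mol in the trimethylsilyl member's; the difference comes to 7.2 kcal/mol, and the lower value belongs to the trimethylsilyl member.

The difference, the trimethylsilyl member's reaction energy less the 4-bromophenyl member's, is what a formal exchange would cost or give: the trimethylsilyl member's reaction forwards together with the 4-bromophenyl member's backwards.

Between electronic energy and free energy the shifts in reaction energy are -0.4 kcal/mol for the 4-bromophenyl member, +2.3 kcal/mol for the trimethylsilyl member; that takes the difference from -9.9 kcal/mol to -7.2 kcal/mol: a change of 2.7 kcal/mol.

From 93 reactions of this class 128 pairs were formed and counted: signs aside, the median is 0.7 kcal/mol for a reaction energy's shift and 1.3 kcal/mol for a difference's change, and 2.0 kcal/mol bounds the change in eight pairs out of ten; a lower member can be named in electronic energy in 103 pairs: in free energy the same member is lower in 96, the other in none, and the call is too close in 7; this pair is one of the pairs counted for the class.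

In the case of one more pair from this class, take the difference as it stands in electronic energy and use that value in free energy: eight pairs out of ten stay within 2.0 kcal/mol; the lower member stays the lower in 96 of 103 pairs that can be ranked; for a single reaction energy the median shift, 0.7 kcal/mol, is not above the 1.3 kcal/mol by which a difference changes; the 2.0 kcal/mol reflects how the differences scatter, not how accurate the harmonic treatment is.

This pair: a change of 2.7 kcal/mol in the difference, outside the 2.0 kcal/mol that covers eight pairs in ten; the trimethylsilyl member stays the lower member, in electronic energy and in free energy.

How often such an estimate holds was counted on some computed cases of the class; for further cases it may hold less often.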